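A forecaster working blind could see the atoms, the bonds that change, the level and the medium, and could see no energy, no length and no charge. The drawing is this: `CC(=O)N(C)c1cc[c:5](-[c:9]2[n:2][o:8][c:1](=O)[o:4]2)cc1>>CC(=O)N(C)c1cc[c:5]([N:2]=[C:9]=[O:4])cc1.O=[C:1]=[O:8]`. The step drawn here, read from left to right, is a loss of carbon dioxide from a dioxazolone to an isocyanate (the Lossen type).

What can be read off it? The five-membered ring holds C9, N2, O8, C1 and O4. C9 carries the aryl ring through C5, and an amide nitrogen bearing a methyl group stands para to C5. C1 carries a carbonyl oxygen outside the ring. On the product side C5 is bonded to N2, and C1 leaves with O8 as carbon dioxide. C5-N2 forms, while C5-C9, N2-O8 and C1-O4 break. Three things have to be known: the height of the barrier, the lengths at the saddle point and the look of the transition state.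

The forecaster reasoned that the weak nitrogen-oxygen bond would be the point of initiation. It argued that this bond should keep the barrier below that of ordinary carbon-carbon or carbon-oxygen cleavage. The forecaster pictured a bridged transition structure in which C5 would be partly bonded to both C9 and N2. The forecaster reasoned that the lone pair of the amide nitrogen would stabilize that structure and lower the barrier. The forecaster inferred a figure for the barrier from these arguments. It expected C1-O4 to be stretched at the transition state and C5-C9 to be stretched across the bridge. The forecaster concluded that the transition state should be central because cleavage would be partial and the forming bond incomplete.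

How high is the barrier, then? What follows is free energy (harmonic, 1 M) at PBE0-D3(BJ)/def2-TZVP on geometries from B3LYP-D3(BJ)/def2-SVP in the gas phase wherever nothing else is named, with each barrier counted from the reactant at its lowest located minimum. The whole step carries a -49.9 kcal/mol reaction energy in free energy (harmonic, 1 M) between the separate, relaxed molecules of the two sides at PBE0-D3(BJ)/def2-TZVP//B3LYP-D3(BJ)/def2-SVP in the gas phase. The calculation finds a barrier in free energy (harmonic, 1 M) above the reactant at its lowest located minimum at PBE0-D3(BJ)/def2-TZVP//B3LYP-D3(BJ)/def2-SVP in the gas phase that comes to 42.7 kcal/mol. The blind forecast of 33.0 kcal/mol for the barrier in free energy (harmonic, 1 M) above the reactant at its lowest located minimum at PBE0-D3(BJ)/def2-TZVP//B3LYP-D3(BJ)/def2-SVP in the gas phase came out 9.7 kcal/mol too low.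

What has to be known about the geometry? For the aryl link the optimised structures have C5-C9 at 1.45 Å at the reactant end of the path and C5-C9 at 1.52 Å at the transition state. The forecast of 1.95 Å for C5-C9 came out 0.43 Å too long. The ring bond to the departing carbon comes next, with C1-O4 at 1.38 Å at the reactant end of the path and C1-O4 at 2.01 Å at the transition state. The forecast of 1.85 Å for C1-O4 came out 0.16 Å too short. The nitrogen-oxygen ring bond has N2-O8 at 1.41 Å at the reactant end of the path and N2-O8 at 1.96 Å at the transition state. Nitrogen and the aryl carbon stand with C5-N2 at 2.12 Å and C5-N2 at 1.39 Å at the product end of the path.

Now the electrons: bond orders are Wiberg bond orders in the IAO basis and charges are IAO charges, at B3LYP-D3(BJ)/def2-SVP. How far has each bond come? The two ring bonds show N2-O8 with a bond order of 0.34 at the transition state and C1-O4 with a bond order of 0.27. The aryl carbon's two bonds show C5-C9 with a bond order of 0.85 and C5-N2 with a bond order of 0.20. Beside them stand C9-O4 with a bond order of 1.46 and O8-C1 with a bond order of 1.64.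

And the ring oxygens? O4 has a charge of -0.30 e on O4 at the reactant end of the path and a charge of -0.45 e on O4 at the transition state. Its partner O8 has a charge of -0.21 e on O8 at the reactant end of the path and a charge of -0.33 e on O8 at the transition state.

Progress can be stated bond by bond. N2-O8 has covered 66% of the way to its product bond order, and C1-O4 has covered 73% of the way to its product bond order. C5-N2 has covered 18% of the way to its product bond order, and C5-C9 has covered 21% of the way to its product bond order. On average the four forming and breaking bonds stand at 44% of their change in bond order. The blind forecast that the transition state would be central holds: the saddle point is central.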